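In `C[C@H:7]([CH2:6]CCC#N)[N+:1](C)(C)[O-:3]>>C/[CH:7]=[CH:6]/CCC#N.C[N:1](C)[OH:3]`, N1 carries two methyl groups, the oxygen O3 and the carbon C7; N1 bears the formal positive charge and O3 the formal negative one. C7 also holds a methyl group and a hydrogen, and it is a stereocentre as drawn. Its neighbour C6 is a methylene carbon that holds H6 and a chain of two methylene groups ending in the cyano group. As drawn, from left to right, this step is a Cope elimination. Reading the two sides against each other, C7-N1 breaks, H6-C6 breaks and H6-O3 forms, while C6-C7 rises to a double bond in the alkene `C/C=C/CCC#N`. The other product is `CN(C)O`.

Two questions stand open. How high is the saddle point that joins these ends, and is its height one number or several? And where does the step end in energy?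

An answer needs a convention. Unless something else is named, an energy here is an electronic energy at ωB97M-V/def2-TZVP on geometries from B3LYP-D3(BJ)/def2-SVP in the gas phase and a barrier is counted from the reactant at its lowest located minimum. On that convention, the calculation assigns the step a barrier of 27.1 kcal/mol above the reactant at its lowest located minimum, in electronic energy at ωB97M-V/def2-TZVP//B3LYP-D3(BJ)/def2-SVP in the gas phase. This bare figure is the starting point for the other kinds of energy.

With zero-point energy included, the same saddle point has a barrier of 22.7 kcal/mol above the reactant at its lowest located minimum, in electronic energy with zero-point energy at ωB97M-V/def2-TZVP//B3LYP-D3(BJ)/def2-SVP in the gas phase. Going from electronic energy to electronic energy with zero-point energy at B3LYP-D3(BJ)/def2-SVP in the gas phase lowers the barrier, counted from the reactant at its lowest located minimum, by 4.4 kcal/mol.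

Thermal terms come next. The enthalpy of activation is the enthalpy difference between the saddle point and the reactant, the heat that must be supplied per mole at constant pressure to reach the saddle point. In this kind of energy the step has a barrier of 22.9 kcal/mol above the reactant at its lowest located minimum, in enthalpy at ωB97M-V/def2-TZVP//B3LYP-D3(BJ)/def2-SVP in the gas phase. Going from electronic energy to enthalpy at B3LYP-D3(BJ)/def2-SVP in the gas phase lowers the barrier, counted from the reactant at its lowest located minimum, by 4.2 kcal/mol.

The free energy is the next kind, and here the step shows a barrier of 22.7 kcal/mol above the reactant at its lowest located minimum, in free energy (harmonic, 1 atm) at ωB97M-V/def2-TZVP//B3LYP-D3(BJ)/def2-SVP in the gas phase. Going from electronic energy to free energy (harmonic, 1 atm) at B3LYP-D3(BJ)/def2-SVP in the gas phase lowers the barrier, counted from the reactant at its lowest located minimum, by 4.4 kcal/mol. Treating the low modes differently gives a barrier of 22.6 kcal/mol above the reactant at its lowest located minimum, in free energy (low modes after Grimme, 1 atm) at ωB97M-V/def2-TZVP//B3LYP-D3(BJ)/def2-SVP in the gas phase. A change of standard state, with the harmonic modes, gives a barrier of 22.7 kcal/mol above the reactant at its lowest located minimum, in free energy (harmonic, 1 M) at ωB97M-V/def2-TZVP//B3LYP-D3(BJ)/def2-SVP in the gas phase. The same change of standard state, with the low modes treated differently, gives a barrier of 22.6 kcal/mol above the reactant at its lowest located minimum, in free energy (low modes after Grimme, 1 M) at ωB97M-V/def2-TZVP//B3LYP-D3(BJ)/def2-SVP in the gas phase.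

That leaves the end of the path. The step has a reaction energy that comes to -4.1 kcal/mol between the minima at the two ends of the path, in electronic energy at ωB97M-V/def2-TZVP//B3LYP-D3(BJ)/def2-SVP in the gas phase. The path shows a reaction energy that comes to -7.1 kcal/mol between the minima at the two ends of the path, in electronic energy at B3LYP-D3(BJ)/def2-SVP in the gas phase.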